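Start with what the forecaster had in front of it: the two structures, the list of bonds that change, the level, the medium and the question. It had no energy, no distance and no bond order from the calculation. You are in the same seat, so here is the reaction as it was shown: `CO/[C:4]([C:6](C(F)(F)F)=[O:2])=[C:7](\C)[O:9][C:8](C)=O>>CO/[C:4](=[C:6](\C(F)(F)F)[O:2][C:8](C)=O)[C:7](C)=[O:9]`.

As drawn, from left to right, this step is a 1,5-shift of an acyl group between the two oxygens of an enol ester of a 1,3-dicarbonyl compound.

What can you read off the drawing? On the left, C8 is the acetyl carbon and it is bonded to O9. O9 sits on C7, which also carries a methyl group. C7 is double-bonded to C4, and C4 carries the methoxy group. C6 bears the trifluoromethyl group and the carbonyl oxygen O2. On the right, O2-C8 is a new bond and O9-C8 is lost. C6-C4 and C7-O9 each rise to a double bond, while O2-C6 and C4-C7 each drop to a single bond.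

From this the forecaster pictured one cyclic transition state through O2, C6, C4, C7, O9 and C8. What should set the height of the barrier? The forecaster reasoned that the ring should be comfortable and that the barrier would depend on the attacking oxygen, the leaving oxygen and the distortion at C8. It argued that the trifluoromethyl group should lower the electron density on O2. It reasoned that O2 would then be a poorer donor toward C8 and that the barrier would go up. And the two bonds at C8? The forecaster expected them to be nearly balanced at the transition state. It expected O2-C8 to be a little longer than O9-C8 because O2 should be the weaker nucleophile. The transition state as a whole should be central.

Now to the calculation. The path has a single stage, with a single imaginary frequency of 392i cm-1 at the saddle point. How high is the climb? Unless something else is named, an energy here is an electronic energy with zero-point energy at M06-2X/def2-TZVP on geometries from B3LYP-D3(BJ)/def2-SVP in the gas phase, and a barrier is counted from the reactant at its lowest located minimum. The calculation gives a barrier in electronic energy with zero-point energy above the reactant at its lowest located minimum at M06-2X/def2-TZVP//B3LYP-D3(BJ)/def2-SVP in the gas phase that comes to 18.9 kcal/mol. The blind forecast of 28.0 kcal/mol for the barrier in electronic energy with zero-point energy above the reactant at its lowest located minimum at M06-2X/def2-TZVP//B3LYP-D3(BJ)/def2-SVP in the gas phase was 9.1 kcal/mol too high. For the whole step you then have a 0.1 kcal/mol reaction energy in electronic energy with zero-point energy between the separate, relaxed molecules of the two sides at M06-2X/def2-TZVP//B3LYP-D3(BJ)/def2-SVP in the gas phase.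

Next, the distances at C8. The path starts with an O9-C8 distance of 1.39 Å at the reactant end of the path and ends with an O2-C8 distance of 1.39 Å at the product end of the path. What stands between those two ends? The optimised saddle point has an O2-C8 distance of 1.77 Å at the transition state. The forecast of 1.95 Å for O2-C8 was 0.18 Å too long. And the other bond at C8? Here the computed structure has an O9-C8 distance of 1.78 Å. The forecast of 1.85 Å for O9-C8 was 0.07 Å too long, which counts as a hit. Side by side, O2-C8 at the transition state, 1.77 Å, and O9-C8, 1.78 Å, are about the same.

Now turn from distances to bonding. By bond order is meant the Wiberg bond order in the IAO basis, by charge the IAO charge, at B3LYP-D3(BJ)/def2-SVP. What do you find around the ring at the saddle point? At C8 there is a bond order of 0.44 for O2-C8 at the transition state, next to a bond order of 0.43 for O9-C8. Along the carbon backbone you meet a bond order of 1.36 for C6-C4 and a bond order of 1.26 for C4-C7. The two outer carbon-oxygen bonds show a bond order of 1.40 for O2-C6 and a bond order of 1.44 for C7-O9.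

Where do the charges stand? The calculation sets O9 with a charge of -0.33 e at the reactant end of the path beside O9 with a charge of -0.39 e at the transition state. For the carbon in transit, you have C8 with a charge of 0.54 e at the reactant end of the path beside C8 with a charge of 0.55 e at the transition state.

What is the motion over the saddle point? O2-C8 makes up 49% of the stretching of the two forming and breaking bonds in the imaginary mode, and O9-C8 makes up 51% of the stretching of the two forming and breaking bonds in the imaginary mode.

How far has each bond come? O2-C8 stands at 45% of its change in bond order at the transition state, and O9-C8 stands at 56% of its change in bond order. The two forming and breaking bonds have made 50% of their change in bond order on average. The blind forecast that the transition state would be central holds: the saddle point is central.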